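Two bonds have to be made in `CC(C)[C:8]#[N+:1][O-:7].CO[C:5]#[C:6]C>>CO[c:5]1[o:7][n:1][c:8](C(C)C)[c:6]1C`: C8-C6 and O7-C5. The drawing asks for no bond to break outright. I read the left side. In the first molecule C8 carries the isopropyl group and is triple-bonded to N1, and N1 carries O7. The formal charges are plus on N1 and minus on O7. In the second molecule C5 and C6 are joined by a triple bond. C5 carries the methoxy group and C6 a methyl group. Now the right side. C5, O7, N1, C8 and C6 make up a ring, and each of the three substituents stays on its carbon. O7 is bonded to N1 on both sides of the arrow.

The step drawn here, read from left to right, is a 1,3-dipolar cycloaddition of a nitrile oxide to an alkyne.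

I pair the ends. C8 meets C6, and O7 meets C5. That puts the methoxy-bearing carbon next to oxygen in the ring.

Between the two sides lies a saddle point, and there the reacting atoms form a ring of five atoms. The saddle point and the minima on both sides were optimised at B3LYP-D3(BJ)/def2-SVP. I hold those structures fixed from here on. Every other level is a single point on them.

So what is open? How far does the barrier differ at each other level? Which way does each shift go? How high is the barrier itself at each one?

Before any number, I fix my terms: unless something else is named, an energy here is an electronic energy at B3LYP-D3(BJ)/def2-SVP in the gas phase and a barrier is counted from the separated molecules.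

I begin with a change of basis set alone. In electronic energy in the gas phase, the change from B3LYP-D3(BJ)/def2-SVP to B3LYP-D3(BJ)/6-31G(d)//B3LYP-D3(BJ)/def2-SVP lowers the barrier, counted from the separated molecules, by 1.5 kcal/mol.

Then comes another functional on the same basis set. In electronic energy in the gas phase, the change from B3LYP-D3(BJ)/def2-SVP to PBE0-D3(BJ)/def2-SVP//B3LYP-D3(BJ)/def2-SVP moves the barrier, counted from the separated molecules, by 1.0 kcal/mol: the two values count as about the same.

Last comes the level where functional and basis set both differ. In electronic energy in the gas phase, the change from B3LYP-D3(BJ)/def2-SVP to M06-2X/def2-TZVP//B3LYP-D3(BJ)/def2-SVP raises the barrier, counted from the separated molecules, by 7.9 kcal/mol.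

Those are the shifts. Now I want the barriers themselves, in the same order. My starting point is a barrier that comes to 10.4 kcal/mol above the separated molecules, in electronic energy at B3LYP-D3(BJ)/def2-SVP in the gas phase. The basis-set change leaves me with a barrier that comes to 8.9 kcal/mol above the separated molecules, in electronic energy at B3LYP-D3(BJ)/6-31G(d)//B3LYP-D3(BJ)/def2-SVP in the gas phase. Next on my list stands a barrier that comes to 11.4 kcal/mol above the separated molecules, in electronic energy at PBE0-D3(BJ)/def2-SVP//B3LYP-D3(BJ)/def2-SVP in the gas phase. The final entry is a barrier that comes to 18.3 kcal/mol above the separated molecules, in electronic energy at M06-2X/def2-TZVP//B3LYP-D3(BJ)/def2-SVP in the gas phase.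

One question remains. What lies between the two ends of the step, with the two separate molecules on one side and the ring on the other? The calculation gives a -89.0 kcal/mol reaction energy between the separate, relaxed molecules of the two sides, in electronic energy at B3LYP-D3(BJ)/def2-SVP in the gas phase. I keep the same order of levels. Next I write down a -92.4 kcal/mol reaction energy between the separate, relaxed molecules of the two sides, in electronic energy at B3LYP-D3(BJ)/6-31G(d)//B3LYP-D3(BJ)/def2-SVP in the gas phase. After that stands a -96.3 kcal/mol reaction energy between the separate, relaxed molecules of the two sides, in electronic energy at PBE0-D3(BJ)/def2-SVP//B3LYP-D3(BJ)/def2-SVP in the gas phase. My list closes with a -86.9 kcal/mol reaction energy between the separate, relaxed molecules of the two sides, in electronic energy at M06-2X/def2-TZVP//B3LYP-D3(BJ)/def2-SVP in the gas phase.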